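Start with what stands at the reacting atoms in the drawing: `c1ccc([N+:9](=[CH2:2])[O-:4])cc1.C[C:7]#[C:6]C(F)F>>C[C:7]1=[C:6](C(F)F)[CH2:2][N:9](c2ccccc2)[O:4]1`.

The step drawn here, read from left to right, is a 1,3-dipolar cycloaddition of a nitrone to an alkyne.

The nitrone offers a chain of three atoms: C2, N9 and O4. C2 is a methylene end with two hydrogens, joined by a double bond to N9. N9 carries a phenyl ring and the formal plus charge. O4 is an oxygen with the formal minus charge and N9 as its one neighbour. The alkyne has two different ends. C7 carries a methyl group, and C6 carries a difluoromethyl group, whose carbon bears two fluorines and one hydrogen. Neither alkyne carbon has a hydrogen of its own. As drawn, the methylene end of the nitrone meets the alkyne carbon with the difluoromethyl group, and the oxygen meets the alkyne carbon with the methyl group. Two bonds form, C2-C6 and O4-C7. C2-N9 drops to a single bond, and C6-C7 drops to a double bond. What is new in the product is a five-membered ring of O4, N9, C2, C6 and C7, with no formal charges left on N9 or O4.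

Electronic energies in the gas phase, barriers from the complex of the two partners; both levels on geometries from B3LYP-D3(BJ)/def2-SVP.

The barrier of this step: 13.8 kcal/mol at B3LYP/def2-SVP; 12.8 kcal/mol at B3LYP-D3(BJ)/def2-SVP; the move, -1.0 kcal/mol.

The median move among 55 steps of its class computed alike is -1.9 kcal/mol; between -3.0 kcal/mol and -0.6 kcal/mol fall eight of ten moves: this step lies inside that span.

Take the barrier at B3LYP/def2-SVP of a next step computed alike and add the median of its class; the barrier at B3LYP-D3(BJ)/def2-SVP should lie within 1.3 kcal/mol of that: among the steps counted the allowance covered eight of ten or more.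

Left as they are, this step's two barriers are 1.0 kcal/mol apart; after the median is added the sum, 11.9 kcal/mol, stands 0.9 kcal/mol away, within the allowance.

None of the 55 steps counted is this step.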